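Which bonds have to be made and which have to be broken, named by atom label, in `[N-:9]=[N+:6]=[O:8].C[C:5]#[C:2]c1ccoc1>>C[c:5]1[n:9][n:6][o:8][c:2]1-c1ccoc1`?

As drawn, from left to right, this step is a 1,3-dipolar cycloaddition of nitrous oxide to an alkyne.

Two bonds have to be made, O8-C2 and N9-C5, and both are new on the product side. Each joins one end of the nitrous oxide to one end of the triple bond. No atom leaves its partner, and no connection drawn on the reactant side is cut; what has to be given up is multiple bonding. O8-N6, a double bond in the nitrous oxide, drops to a single bond. C2-C5, the triple bond of the alkyne, stands as a double bond in the product when its new ring is written with alternating bonds.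

The nitrous oxide is an open chain of three atoms: N9 at one end carries a formal negative charge, N6 in the middle a formal positive charge, and O8 at the other end no charge. In the alkyne, C5 carries a methyl group. C2 carries a furan ring, bound through a ring carbon that is not bonded to the ring oxygen. The product is a single neutral molecule with no formal charges, built on a five-membered ring that runs C2, C5, N9, N6, O8 and closes back on C2.

By reaction energy is meant the difference between the separate, relaxed molecules of the two sides; the two levels differ in how the energy is computed, not in the structures: the geometries are those of B3LYP-D3(BJ)/def2-SVP; electronic energies in the gas phase are used throughout.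

The reaction energy of this step is -41.4 kcal/mol at M06-2X/def2-TZVP, -45.2 kcal/mol at ωB97M-V/def2-TZVP; the shift is -3.8 kcal/mol.

Over 119 counted steps of this class, the median shift is -3.3 kcal/mol and eight of ten fall between -3.9 kcal/mol and -3.0 kcal/mol; this step is among those counted and lies inside that span.

For a further step in this class, the class's rule gives that step's reaction energy at ωB97M-V/def2-TZVP as the one at M06-2X/def2-TZVP less 3.3 kcal/mol, with a margin of 0.6 kcal/mol (how far that span reaches from its median); the margin tells how well the one level can stand in for the other in this class, not how accurate either is.

Worked on this step, -41.4 kcal/mol less 3.3 kcal/mol makes -44.7 kcal/mol, against -45.2 kcal/mol at ωB97M-V/def2-TZVP, 0.5 kcal/mol away, inside the margin; the rule aside, 3.8 kcal/mol separates the value at M06-2X/def2-TZVP from the value at ωB97M-V/def2-TZVP.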